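On the left of `c1coc(-c2cccc[n:5]2)c1.C[C:6](=[O:9])[O:2][OH:7]>>c1coc(-c2cccc[n+:5]2[O-:7])c1.C[C:6]([OH:9])=[O:2]`, the pyridine nitrogen N5 has a furan ring on an adjacent ring carbon, while the peroxide oxygen O7 carries H7 and is joined to O2. O2 sits on the acyl carbon C6, which also bears the carbonyl oxygen O9 and a methyl group. On the right, O7 stands on N5 with a formal negative charge on O7 and a formal positive charge on N5, and the former H7 stands on O9. The step drawn here, read from left to right, is an oxidation of a pyridine at nitrogen to its N-oxide by a peracid. Two bonds form, N5-O7 and H7-O9, and two break, O7-H7 and O7-O2.

From these structures the forecaster reasoned that the lone pair of N5 would attack O7 along the axis of the O7-O2 bond. H7 was expected to pass to O9 in the same cyclic event. The forecaster thought that the furan ring would make N5 a slightly better nucleophile. The same ring should also hinder the peroxide somewhat, and the forecaster judged that the two effects would roughly offset in the barrier. The forecaster reasoned that a weak O7-O2 bond and a good donor at N5 would put formation of N5-O7 and cleavage of O7-O2 in the lead. The transfer of H7 to O9 should lag and should complete only past the transition state. The forecaster argued that the departing fragment would by then be basic enough to pull H7. Such a path would run in two stages through one saddle, with the transition state central.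

Energies are given in electronic energy at B3LYP-D3(BJ)/def2-SVP in the gas phase and a barrier is counted from the complex of the two partners, unless something else is named. By bond order is meant the Wiberg bond order in the IAO basis, by charge the IAO charge.

Where does the transition state lie? 43% of the stretch of the path in which the bonds change lies before the transition state. Around N5, O7 and O2 in the calculation, 43% into the stretch of the path in which the bonds change, the electronic energy at B3LYP-D3(BJ)/def2-SVP in the gas phase stands at 24.7 kcal/mol above the complex of the two partners; N5-O7 is 1.83 Å long (bond order 0.48), H7-O9 is 1.60 Å long (0.17), O7-H7 is 1.02 Å long (0.69), O7-O2 is 1.89 Å long (0.45). The height of this saddle point appears as a barrier that comes to 31.0 kcal/mol in electronic energy above the complex of the two partners at ωB97M-V/def2-TZVP//B3LYP-D3(BJ)/def2-SVP in the gas phase. The profile followed here carries a barrier that comes to 24.7 kcal/mol in electronic energy above the complex of the two partners at B3LYP-D3(BJ)/def2-SVP in the gas phase. The blind forecast of 16.0 kcal/mol for the barrier in electronic energy above the complex of the two partners at B3LYP-D3(BJ)/def2-SVP in the gas phase turned out 8.7 kcal/mol too low.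

Concerning the place of the saddle point, the blind forecast that the transition state would be central does not hold: at the transition state the four forming and breaking bonds stand, on average, at 29% of their change in bond order; under 40% counts as early and over 60% as late, so it is early; the per cent of the stretch measures something else, the place on the way. Of the bonds at O7, O7-O2 is further along than N5-O7 at the transition state, and at the transition state, N5-O7 is further along than O7-H7.

Do the four bonds change together or one after the other? O7-O2 reaches half of its change at 40% of the stretch of the path in which the bonds change, and N5-O7 reaches half of its change at 56% of that stretch. For the bonds to H7, H7-O9 reaches half of its change at 83% of that stretch, and O7-H7 reaches half of its change at 88% of that stretch. The blind forecast that N5-O7 would change before H7-O9 along the path holds: along the path N5-O7 changes before H7-O9. As to the shape of the path, the forecast that the path would run in two stages does not hold: the path runs in one stage.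

With H7 between O7 and O9 in view, 72% into the stretch of the path in which the bonds change, the electronic energy at B3LYP-D3(BJ)/def2-SVP in the gas phase stands at 17.4 kcal/mol above the complex of the two partners; N5-O7 is 1.57 Å long (bond order 0.83), H7-O9 is 1.49 Å long (0.27), O7-H7 is 1.09 Å long (0.59), O7-O2 is 2.15 Å long (0.14). At 72% of that stretch the path is not yet at its end: the energy there lies 44.4 kcal/mol above the minimum at the product end of the path. The step as a whole has a reaction energy of -27.0 kcal/mol in electronic energy between the minima at the two ends of the path at B3LYP-D3(BJ)/def2-SVP in the gas phase.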